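The reactant `[O:3]=[C:2]1[C@@H:9]2[CH:8]=[CH:7][C@H:4]1N2` is a bicyclic ketone. The carbonyl carbon C2, which carries O3, is bonded to the two bridgehead carbons C4 and C9. Each bridgehead also carries the ring nitrogen, with its N-H bond, and one alkene carbon: C7 sits on C4, and C8 sits on C9. C2, C4, C9 and the nitrogen therefore make up a ring of four atoms, while the nitrogen, C4, C7, C8 and C9 make up a ring of five. The labelled reaction is `N1[C@H:4]2[C:2](=[O:3])[C@@H:9]1[CH:8]=[CH:7]2>>[O+:3]#[C-:2].[nH]1[cH:4][cH:7][cH:8][cH:9]1`. In it C2-C9 breaks and C2-C4 breaks, C2 and O3 leave as carbon monoxide `[C-]#[O+]`, and the ring of five atoms remains as pyrrole `c1cc[nH]c1`.

The forecaster reasoned that opening the small ring, the triple bond of carbon monoxide and the aromatic product ring should make the products very stable against the reactant. The forecaster concluded that the transition state should therefore come early, with the two breaking bonds only moderately stretched. Exchanging C4 with C9 and C7 with C8 would leave the drawn reactant unchanged. The forecaster inferred that nothing should tell the two breaking bonds apart, so they were expected to lengthen in concert through one roughly symmetric transition state in a single stage. The barrier was expected to be low but not negligible, since the forecaster thought that two sigma bonds would have to be loosened at once.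

Two conventions are needed to follow the path. On the energies, what follows is electronic energy at B3LYP-D3(BJ)/def2-SVP in the gas phase wherever nothing else is named, with each barrier counted from the minimum at the reactant end of the path. On the bonds, by bond order is meant the Wiberg bond order in the IAO basis.

The place to look at the reactant end is the pair of bonds that hold C2 to the bridgeheads. The calculation gives this starting position: 1% into the stretch of the path in which the bonds change, the electronic energy at B3LYP-D3(BJ)/def2-SVP in the gas phase stands at 1.8 kcal/mol above the minimum at the reactant end of the path; C2-C9 is 1.67 Å long (bond order 0.80), C2-C4 is 1.67 Å long (0.80). The next question is how high the energy gets between here and the product end. The calculation gives an 11.2 kcal/mol barrier in electronic energy above the minimum at the reactant end of the path at B3LYP-D3(BJ)/def2-SVP in the gas phase. Beside it stands a 12.6 kcal/mol barrier in electronic energy above the minimum at the reactant end of the path at ωB97M-V/def2-TZVP//B3LYP-D3(BJ)/def2-SVP in the gas phase. On the height, the blind forecast of 14.0 kcal/mol for the barrier in electronic energy above the minimum at the reactant end of the path at B3LYP-D3(BJ)/def2-SVP in the gas phase came out 2.8 kcal/mol too high.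

Where along the stretch does the top stand? According to the calculation, the transition state lies at 32% of the stretch of the path in which the bonds change. On the position, the blind forecast that the transition state would be early does not hold: judged by how far the bond changes have come, the transition state is central.

Beyond the top, the thing to watch is what still ties the departing carbon monoxide to the ring of five atoms. In the calculation, 75% into the stretch of the path in which the bonds change, the electronic energy at B3LYP-D3(BJ)/def2-SVP in the gas phase stands at -13.9 kcal/mol above the minimum at the reactant end of the path; C2-C9 is 2.38 Å long (bond order 0.10), C2-C4 is 2.38 Å long (0.10). How do the two bonds compare in their timing? The calculation finds that C2-C9 reaches half of its change at 37% of the stretch of the path in which the bonds change, and that C2-C4 reaches half of its change at 37% of that stretch. On the sequence, the blind forecast that the two bonds would change together along the path holds: along the path C2-C9 and C2-C4 change together. On the shape of the path, the forecast that the path would run in one stage holds: the path runs in one stage.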